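In `[N-:2]=[N+:1]=[O:5].COC(C[C:9]#[CH:7])OC>>COC(C[c:9]1[n:2][n:1][o:5][cH:7]1)OC`, the groups at the reacting atoms can be read off directly: C7 is the terminal alkyne carbon and bears one hydrogen, while C9 bears a methylene group, and that methylene group is joined to a carbon with two methoxy groups and one hydrogen. The step drawn here, read from left to right, is a 1,3-dipolar cycloaddition of nitrous oxide to an alkyne. Nitrous oxide, `[N-:2]=[N+:1]=[O:5]`, is a chain of three atoms, with N1 in the middle, N2 at one end and O5 at the other; as drawn, N2 has a formal negative charge and N1 a formal positive charge. The partner, `[CH:7]#[C:9]CC(OC)OC`, is a terminal alkyne with a dimethyl acetal in its chain. Two bonds form: O5-C7 joins the oxygen end to the hydrogen-bearing alkyne carbon, and N2-C9 joins the nitrogen end to the substituted alkyne carbon. O5-N1 drops to a single bond, and C7-C9 drops to a double bond. The product, `COC(C[c:9]1[cH:7][o:5][n:1][n:2]1)OC`, has a ring of five atoms in the sequence O5, N1, N2, C9, C7, and C7-C9, a triple bond in the alkyne, is one of its ring bonds. The product as drawn has no formal charges. A barrier is counted from the separated molecules; one level serves throughout, B3LYP-D3(BJ)/def2-SVP, and the energies are electronic; the structures are the gas-phase ones throughout, and a solvent model is laid on them in single-point calculations. For this step the calculation gives a barrier of 23.2 kcal/mol in the gas phase and of 25.2 kcal/mol in a conductor-like polarizable continuum model of acetonitrile, and the shift is +2.0 kcal/mol. Among the steps counted for the class, 99 in all, the shift of the barrier has +1.7 kcal/mol as its median and +1.3 kcal/mol to +2.3 kcal/mol as the span of eight in ten; this step is one of the counted; it lies within that span. With a further step of the class in view, the barrier in the conductor-like model of acetonitrile is estimated as the one in the gas phase plus 1.7 kcal/mol, the margin being 0.6 kcal/mol (so far does the span reach from its median); the margin is on the shift alone, not on how true the continuum model is. Worked through for this step, 23.2 kcal/mol plus 1.7 kcal/mol equals 24.9 kcal/mol; computed in the conductor-like model of acetonitrile, the barrier is 25.2 kcal/mol, and that leaves 0.3 kcal/mol, inside the margin; without the 1.7 kcal/mol of the rule the gap is 2.0 kcal/mol.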